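`C[C@@H:3]1[CH:1]=[C:7](Oc2ccccc2)[CH2:8][S:4]1(=O)=O`

Bonds at C3, C1, C7, C8 and S4 to make and break: `C[C@@H:3]1[CH:1]=[C:7](Oc2ccccc2)[CH2:8][S:4]1(=O)=O>>C/[CH:3]=[CH:1]/[C:7](Oc1ccccc1)=[CH2:8].O=[S:4]=O`. The step drawn here, read from left to right, is a cheletropic loss of sulfur dioxide from a 3-sulfolene to a diene.

C3-S4 and C8-S4 break. Those are the two bonds lost outright, and no bond forms between atoms that were apart in the reactant. The remaining changes sit on the carbon chain: C3-C1 rises to a double bond, C7-C8 rises to a double bond, and C1-C7 drops to a single bond.

The reactant is a five-membered ring of C3, C1, C7, C8 and S4, with sulfur as its one heteroatom. S4 is a sulfone sulfur: it bears two oxo oxygens and is bonded to C3 and C8. C3 is the one stereocentre, and it bears a methyl group and a hydrogen. C8 is a plain methylene with two hydrogens. So the two carbons on S4 differ, one carrying the methyl group and the other carrying hydrogens alone. C1 bears one hydrogen and is double-bonded to C7. C7 bears a phenoxy group through its ether oxygen. The hydrogen count on each carbon is the same on both sides of the arrow, and the phenyl ring and the two oxygens on S4 keep all their bonds.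

New in the products are free sulfur dioxide and an open-chain diene. Its C3-C1 double bond is drawn trans, with the methyl group on C3, and its C7-C8 double bond ends in a methylene, with the phenoxy group on C7.

Geometries from B3LYP-D3(BJ)/def2-SVP; on them electronic energies in the gas phase, barriers from the reactant at its lowest located minimum. From B3LYP-D3(BJ)/def2-SVP to B3LYP-D3(BJ)/def2-TZVP this step's barrier goes from 17.1 kcal/mol to 21.0 kcal/mol: by +3.9 kcal/mol. That move has a median of +5.2 kcal/mol in its class (477 steps computed alike) and runs from +3.7 kcal/mol to +6.3 kcal/mol in eight of ten: this step lies inside that span. Add the class's median to a barrier at B3LYP-D3(BJ)/def2-SVP: in eight of ten or more of these steps the sum lay within 1.5 kcal/mol of the barrier at B3LYP-D3(BJ)/def2-TZVP; on a next step of the class allow for as much. For this step too the sum came within the allowance: 22.3 kcal/mol, 1.3 kcal/mol from its barrier at B3LYP-D3(BJ)/def2-TZVP. On the same geometries the more reliable ωB97M-V/def2-TZVP gives this step a barrier of 30.5 kcal/mol.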